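The forecaster thought at once of a ring closure. In `[CH2:8]=[C:9](C)[C:4](N)=[C:6](N)N` four carbons stand in a row: C8, C9, C4 and C6. C8 is a methylene end, C9 bears a methyl group, C4 bears one amino group and C6 bears two. In the product `CC1=C(N)C(N)(N)C1` the two ends of this row are joined and a ring of four atoms results.

What has to change? The C6-C8 bond forms. C4-C6 drops to a single bond, C9-C8 drops to a single bond, and C4-C9 rises to a double bond. No bond of the drawn reactant breaks.

How high would the climb be? The forecaster reasoned that the three amino groups would polarize the chain and that this could ease the closure somewhat. It reasoned also that C6 would have to give up a good part of its conjugation on becoming a saturated ring carbon. The forecaster concluded that the barrier should lie in the range it thought usual for such closures, moderated by the amino groups.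

Where on the path would the saddle point lie? The forecaster judged that the small ring should be costly and that the conjugated reactant should be well stabilized. It expected the step to be uphill. The forecaster inferred that the transition state would be late, with the ring largely formed. The new bond was expected to be fairly short there, though still longer than a finished single bond.

Now the calculation, geometry before energy. The reacting atoms form a ring of four atoms at the saddle point, and the path runs in one stage. The calculation gives a C6-C8 distance of 2.20 Å at the transition state, and at the far side a C6-C8 distance of 1.58 Å at the product end of the path. The saddle point carries a single imaginary frequency of 445i cm-1.

How far have the bonds changed there? A word on terms: by bond order is meant the Wiberg bond order in the IAO basis, by charge the IAO charge, at B3LYP-D3(BJ)/def2-SVP. The calculation finds C6-C8 with a bond order of 0.48 at the transition state, and C6-C8 has made 49% of its change in bond order. Around the ring it finds C4-C6 with a bond order of 1.12, C4-C9 with a bond order of 1.52 and C9-C8 with a bond order of 1.28.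

What do the charges at the two ends do? The calculation gives C6 with a charge of 0.20 e at the reactant end of the path and C8 with a charge of -0.36 e. At the saddle point it gives C6 with a charge of 0.22 e at the transition state and C8 with a charge of -0.39 e.

The question of energy comes next. For all that follows, the level is ωB97M-V/def2-TZVP//B3LYP-D3(BJ)/def2-SVP in the gas phase and the energies are given in electronic energy, unless something else is named; a barrier is counted from the minimum at the reactant end of the path. The calculation gives a barrier of 38.5 kcal/mol in electronic energy above the minimum at the reactant end of the path at ωB97M-V/def2-TZVP//B3LYP-D3(BJ)/def2-SVP in the gas phase. For the step as a whole it gives a reaction energy of 3.9 kcal/mol in electronic energy between the minima at the two ends of the path at ωB97M-V/def2-TZVP//B3LYP-D3(BJ)/def2-SVP in the gas phase.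

The verdicts, item by item. On the height of the climb: the blind forecast of 37.0 kcal/mol for the barrier in electronic energy above the minimum at the reactant end of the path at ωB97M-V/def2-TZVP//B3LYP-D3(BJ)/def2-SVP in the gas phase came out 1.5 kcal/mol too low, which counts as a hit. On the length of the new bond: the blind forecast of 2.15 Å for C6-C8 at the transition state came out 0.05 Å too short, which counts as a hit. On the place of the saddle point along the path: the blind forecast that the transition state would be late does not hold: the saddle point is central.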